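Notes to self on one hydrogen shift, for later. Start with the reactant, `Fc1ccc([C:3]#[N+:6][N-:1][C:5]2=[C:10]([CH3:2])CCC2)cc1`. It has a ring of five carbons, with C5 and C10 joined by the ring double bond. C10 carries the methyl group, C2, and H2 sits on that methyl carbon. C5 carries N1, which is drawn with the negative charge. N1 is bonded to N6, which is drawn with the positive charge, and N6 is triple-bonded to C3. C3 carries a fluorophenyl ring.

The step as drawn: `Fc1ccc([C:3]#[N+:6][N-:1][C:5]2=[C:10]([CH3:2])CCC2)cc1>>Fc1ccc(/[CH:3]=[N:6]/[N:1]=[C:5]2/CCC[C:10]2=[CH2:2])cc1`. H2-C2 breaks and H2-C3 forms. C2-C10 rises to a double bond, C5-N1 rises to a double bond, and C10-C5 drops to a single bond. N6-C3 is drawn triple on the left and double on the right. In the product, C3 carries the former H2 beside the fluorophenyl ring, C10 carries a methylene end, and both formal charges are gone. As drawn, from left to right, this step is a [1,6] shift of hydrogen from a methyl group, cis to the dipole on the far carbon of the vinyl group, to the nitrile carbon of an N-vinyl nitrile imine, giving an azine. This shift is one of two rival steps of this nitrile imine, and this calculation does not show it to beat the other, ring closure to a 4H-pyrazole.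

The saddle point and the minima on both sides were optimised at B3LYP-D3(BJ)/def2-SVP, and every other level here is a single point on those geometries. Open questions: what does each other level do to the barrier, how high is the barrier at each level, and what reaction energy comes with each? What follows is electronic energy at B3LYP-D3(BJ)/def2-SVP in the gas phase, with each barrier counted from the reactant at its lowest located minimum, wherever nothing else is named.

Shifts come ahead of the barriers. Start with the dispersion term. At B3LYP-D3(BJ)/def2-SVP, in electronic energy, the D3(BJ) dispersion term lowers the barrier, counted from the reactant at its lowest located minimum, by 2.7 kcal/mol. Then the other basis set. With B3LYP-D3(BJ)/def2-SVP as the reference, B3LYP-D3(BJ)/def2-TZVP//B3LYP-D3(BJ)/def2-SVP moves the barrier, counted from the reactant at its lowest located minimum, by no more than 0.3 kcal/mol, in electronic energy in the gas phase: the two values count as about the same. Next comes a second functional, one basis set at a time. With B3LYP-D3(BJ)/def2-SVP as the reference, PBE0-D3(BJ)/def2-SVP//B3LYP-D3(BJ)/def2-SVP moves the barrier, counted from the reactant at its lowest located minimum, by no more than 0.3 kcal/mol, in electronic energy in the gas phase: the two values count as about the same. With B3LYP-D3(BJ)/def2-SVP as the reference, PBE0-D3(BJ)/def2-TZVP//B3LYP-D3(BJ)/def2-SVP moves the barrier, counted from the reactant at its lowest located minimum, by no more than 0.5 kcal/mol, in electronic energy in the gas phase: the two values count as about the same. Last comes a third functional. With B3LYP-D3(BJ)/def2-SVP as the reference, ωB97M-V/def2-TZVP//B3LYP-D3(BJ)/def2-SVP moves the barrier, counted from the reactant at its lowest located minimum, by no more than 0.5 kcal/mol, in electronic energy in the gas phase: the two values count as about the same.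

Now the barriers themselves, in that same order of levels. Level after level on the same structures (the saddle point and the minima on both sides, from B3LYP-D3(BJ)/def2-SVP), the barrier in electronic energy above the reactant at its lowest located minimum in the gas phase reads 24.6 kcal/mol at B3LYP-D3(BJ)/def2-SVP, 27.3 kcal/mol at B3LYP/def2-SVP, 24.9 kcal/mol at B3LYP-D3(BJ)/def2-TZVP, 24.3 kcal/mol at PBE0-D3(BJ)/def2-SVP, 24.1 kcal/mol at PBE0-D3(BJ)/def2-TZVP and 25.1 kcal/mol at ωB97M-V/def2-TZVP.

Now the reaction energies, again in that order. The reference level gives a reaction energy of -21.9 kcal/mol between the reactant and the product, each at its lowest located minimum, in electronic energy at B3LYP-D3(BJ)/def2-SVP in the gas phase. Next to it stands a reaction energy of -20.2 kcal/mol between the reactant and the product, each at its lowest located minimum, in electronic energy at B3LYP/def2-SVP//B3LYP-D3(BJ)/def2-SVP in the gas phase. The other basis set brings a reaction energy of -23.4 kcal/mol between the reactant and the product, each at its lowest located minimum, in electronic energy at B3LYP-D3(BJ)/def2-TZVP//B3LYP-D3(BJ)/def2-SVP in the gas phase. The second functional comes with a reaction energy of -20.3 kcal/mol between the reactant and the product, each at its lowest located minimum, in electronic energy at PBE0-D3(BJ)/def2-SVP//B3LYP-D3(BJ)/def2-SVP in the gas phase. On its other basis set there is a reaction energy of -21.8 kcal/mol between the reactant and the product, each at its lowest located minimum, in electronic energy at PBE0-D3(BJ)/def2-TZVP//B3LYP-D3(BJ)/def2-SVP in the gas phase. The third functional comes with a reaction energy of -29.2 kcal/mol between the reactant and the product, each at its lowest located minimum, in electronic energy at ωB97M-V/def2-TZVP//B3LYP-D3(BJ)/def2-SVP in the gas phase.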